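The drawing `C=CC[N+:3](=[CH2:6])[O-:1].COC(=O)O[CH:7]=[CH2:8]>>C=CC[N:3]1[CH2:6][C@@H:7](OC(=O)OC)[CH2:8][O:1]1` opens on an allyl group at N3, the atom that stands between the reacting atoms C6 and O1. As drawn, from left to right, this step is a 1,3-dipolar cycloaddition of a nitrone to an alkene.

What does the nitrone bring? In `C=CC[N+:3](=[CH2:6])[O-:1]`, N3 bears the formal positive charge and a double bond to the methylene carbon C6. O1 is bonded to N3 alone and bears the formal negative charge.

What does the alkene bring? In `COC(=O)O[CH:7]=[CH2:8]`, C7 carries one hydrogen and, through an oxygen, the methoxycarbonyloxy group. C8 is a bare methylene end.

Which bonds change? Two bonds form: C6-C7 and O1-C8. C6-N3 drops to a single bond, and C7-C8 drops to a single bond.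

What is new in the product? `C=CC[N:3]1[CH2:6][C@@H:7](OC(=O)OC)[CH2:8][O:1]1` has a five-membered ring of N3, C6, C7, C8 and O1, and it has no formal charges. C6 and C8 are ring methylene groups, and C7 is a stereocentre that bears the methoxycarbonyloxy group.

B3LYP-D3(BJ)/def2-SVP, gas phase, for energies, geometries and harmonic frequencies alike; in this class two molecules meet at the saddle point, and both barriers count from the separated molecules. To the electronic barrier is added the change in zero-point energy, the energy that a molecule's vibrations keep even at absolute zero. This step has an electronic barrier of 5.1 kcal/mol; with zero-point energy it stands at 6.8 kcal/mol: a correction of +1.7 kcal/mol. Over 319 counted steps of the class: a median correction of +1.6 kcal/mol, +1.2 kcal/mol to +1.9 kcal/mol for four in five; this step's correction lies inside that range. With 1.6 kcal/mol added, the electronic barrier met the barrier with zero-point energy within 0.4 kcal/mol in at least four of five counted steps; the same serves for a further step of the class. Here: 6.7 kcal/mol by the sum, 6.8 kcal/mol by the calculation: 0.1 kcal/mol apart, inside the margin.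

How often such an estimate holds was counted on some computed cases of the class; for further cases it may hold less often.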